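`COC[C:2]([O:9][CH2:8][CH:1]=[CH2:7])=[S:5]>>COC[C:2](=[O:9])[S:5][CH2:7][CH:1]=[CH2:8]`

`CC(C)[C:2]([O:9][CH2:8][CH:1]=[CH2:7])=[S:5]>>CC(C)[C:2](=[O:9])[S:5][CH2:7][CH:1]=[CH2:8]`

One class holds both reactions shown: taken from left to right as drawn, either one is a [3,3] rearrangement of an O-allylic thiono compound to the S-allylic thiolo compound, drawn as one step.

Both reactions have the same reacting core. On the left-hand side of the methoxymethyl member and of the isopropyl member, C2 carries a double bond to S5 and a single bond to O9, and O9 carries an allyl chain running C8, C1, C7, with its double bond between C1 and C7. On the right-hand side, the chain stands on sulfur, joined through C7. The new bond is S5-C7; O9-C8 is gone. C2-O9 rises to a double bond and S5-C2 drops to a single bond. C8-C1 rises to a double bond and C1-C7 drops to a single bond. One group is changed: the methoxymethyl member has a methoxymethyl group where the isopropyl member has an isopropyl group. On each side that group sits on C2, an atom whose bonds to O9 and S5 change.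

The reaction energies compared are electronic ones, for the gas phase; two reaction energies within 1.0 kcal/mol of each other are too close to call; otherwise the more negative one is named as the lower; one definition serves both members: right-hand side less left-hand side, taken between the reactant and the product, each at its lowest located minimum; at neither level is a structure relaxed again: reactants and products stand as optimised at B3LYP-D3(BJ)/def2-SVP.

At B3LYP/def2-SVP the methoxymethyl member shows a reaction energy of -11.3 kcal/mol, the isopropyl member one of -12.8 kcal/mol: the isopropyl member is lower in reaction energy by 1.5 kcal/mol.

For the reaction energy at B3LYP-D3(BJ)/def2-SVP the calculation returns -12.4 kcal/mol for the methoxymethyl member and -12.3 kcal/mol for the isopropyl member, 0.1 kcal/mol from each other: no lower member is named.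

Subtracting the methoxymethyl member's reaction energy from the isopropyl member's gives the energy of a formal exchange: the isopropyl member's reaction forwards, the methoxymethyl member's backwards.

Putting B3LYP-D3(BJ)/def2-SVP in place of B3LYP/def2-SVP shifts the methoxymethyl member's reaction energy by -1.1 kcal/mol and the isopropyl member's by +0.5 kcal/mol; the difference reads -1.5 kcal/mol at B3LYP/def2-SVP and +0.1 kcal/mol at B3LYP-D3(BJ)/def2-SVP and so changes by 1.6 kcal/mol.

From 121 reactions of this class 143 pairs were formed and counted: by size, reaction energies shift by 1.0 kcal/mol in the median and differences change by 1.1 kcal/mol; eight in ten differences change by no more than 2.0 kcal/mol; a lower member is named at B3LYP/def2-SVP in 73 pairs; at B3LYP-D3(BJ)/def2-SVP that member stays lower in 40, gives way in 3, and the call is too close in 30; that count includes this pair.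

If the pair is a new one of this class, estimate the difference at B3LYP-D3(BJ)/def2-SVP by the one at B3LYP/def2-SVP; eight times out of ten the two lie within 2.0 kcal/mol; in 40 of the 73 ranked pairs the lower member stays the same; single reaction energies are shifted no more than differences in this class: 1.0 kcal/mol against 1.1 kcal/mol in the median; the counts compare one setting with the other and give no verdict on either level.

Carried over unchanged, this pair's difference would be off by 1.6 kcal/mol, within the 2.0 kcal/mol allowed; and a ranking is possible at B3LYP/def2-SVP (the isopropyl member lower) but not at B3LYP-D3(BJ)/def2-SVP.

How often such an estimate holds was counted on some computed cases of the class; for further cases it may hold less often.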